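Bromine on an inner diene carbon and two dimethyl-substituted ring carbons beside a thiocarbonyl group stand out in the reaction `Br[C:8]([CH:4]=[CH2:2])=[CH2:7].CC1(C)CC(C)(C)[C:9]1=[S:6]>>CC1(C)CC(C)(C)[C:9]12[CH2:7][C:8](Br)=[CH:4][CH2:2][S:6]2`. As drawn, from left to right, this step is a hetero-Diels-Alder reaction of a diene with a thiocarbonyl compound. The diene is an open chain of four carbons running C7, C8, C4, C2, with double bonds C7-C8 and C4-C2 joined by the single bond C8-C4. Bromine is bonded to the inner carbon C8, C4 bears one hydrogen, and the termini C7 and C2 are unsubstituted methylene ends. The partner is a four-membered carbocycle whose ring carbon C9 carries an exocyclic double bond to the sulfur atom S6. Each of the two ring neighbours of C9 bears two methyl groups, and the remaining ring atom is a methylene group. Two bonds form: C7-C9 joins one diene terminus to the thiocarbonyl carbon, and C2-S6 joins the other terminus to sulfur. C9-S6, C7-C8 and C4-C2 each drop to a single bond, and C8-C4 rises to a double bond. The new ring is six-membered and holds sulfur; C8 bears bromine on the new double bond, and C9, bonded to S6 and C7, is a spiro centre shared with the four-membered ring. Gas phase, electronic energies, barriers from the separated molecules; the geometries come from B3LYP-D3(BJ)/def2-SVP. 12.8 kcal/mol at B3LYP-D3(BJ)/def2-SVP, 19.5 kcal/mol at ωB97M-V/def2-TZVP: this step's barrier moves by +6.7 kcal/mol between the two. The moves of 148 steps computed alike in its class have the median +6.1 kcal/mol; eight of ten are found in the span from +3.9 kcal/mol to +7.2 kcal/mol: this step lies inside that span. What carries over to a next step computed alike is the barrier at B3LYP-D3(BJ)/def2-SVP plus the class's median, with an allowance of 2.2 kcal/mol, as an estimate of the barrier at ωB97M-V/def2-TZVP: the sum lay that near in eight of ten or more of the steps counted. This step's own barriers, 12.8 kcal/mol at B3LYP-D3(BJ)/def2-SVP and 19.5 kcal/mol at ωB97M-V/def2-TZVP, differ by 6.7 kcal/mol; the class's median added gives a sum of 18.9 kcal/mol, 0.6 kcal/mol away: within the allowance. This step is itself among the 148 steps counted.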